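`COC(OC)[C:5](/[CH:3]=[N:6]/C)=[C:8](\C)[CH3:2]`

H2-N6 has to be made and H2-C2 has to be broken in `COC(OC)[C:5](/[CH:3]=[N:6]/C)=[C:8](\C)[CH3:2]>>COC(OC)/[C:5](=[CH:3]/[NH:6]C)[C:8](C)=[CH2:2]`. The step drawn here, read from left to right, is a [1,5] sigmatropic shift of hydrogen from a methyl group, cis to the imine carbon and facing the lone pair of nitrogen, to the nitrogen of a 1-azadiene, giving a dienamine.

What is the molecule on the left? It is an open-chain azadiene with two double bonds, one between C3 and N6 and one between C5 and C8, linked by the single bond C5-C3. N6 carries a methyl group, and C3 carries one hydrogen. C5 carries a dimethoxymethyl group. C8 carries two methyl groups, and one of these is C2, the carbon that holds H2.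

What is the molecule on the right? It is a dienamine, an isomer of the left molecule, and neither side bears a formal charge. N6 is now an amine nitrogen with the former H2 and its methyl group. C2 has two hydrogens left and stands as a methylene end on C8, and the only methyl group on C8 is the other one.

Which bonds between heavy atoms change as drawn? C2-C8 rises to a double bond, and C5-C3 rises to a double bond. C8-C5 drops to a single bond, and C3-N6 drops to a single bond.

Each reaction energy is taken between the reactant and the product, each at its lowest located minimum; electronic energies in the gas phase are used throughout; both levels are run on one set of geometries, from B3LYP-D3(BJ)/def2-SVP.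

For this step the calculation gives a reaction energy of -0.1 kcal/mol at M06-2X/def2-TZVP and of 1.2 kcal/mol at ωB97M-V/def2-TZVP: the reaction energy shifts by +1.3 kcal/mol; so the reaction energy changes sign with the level.

Within the class, over 71 counted steps, the median shift is +1.1 kcal/mol, with eight of ten between +0.7 kcal/mol and +1.4 kcal/mol; this step is among those counted and lies inside that span.

For a further step in this class, its reaction energy at M06-2X/def2-TZVP plus 1.1 kcal/mol stands for the one at ωB97M-V/def2-TZVP, with a margin of 0.4 kcal/mol, as far as that span reaches from the median; such a margin covers the move from one level to the other and says nothing of the error left at the second.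

For this step the rule yields -0.1 kcal/mol plus 1.1 kcal/mol, that is 1.0 kcal/mol, against 1.2 kcal/mol at ωB97M-V/def2-TZVP; the difference, 0.2 kcal/mol, is inside the margin.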